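How far off was a forecast for this step, made from the structures alone, on the barrier, the forming bonds and the look of the transition state?

Let us begin with what the forecaster could see, and what not. The forecaster saw the structures, the bonds that were to change, the level and the medium; it saw no number of the calculation. You can stand where it stood. Here is the step as drawn: `Fc1c(F)c(F)c([N:3]=[N+:8]=[N-:2])c(F)c1F.C[C:1](C)=[CH:7]OC(F)(F)F>>C[C:1]1(C)[N:3](c2c(F)c(F)c(F)c(F)c2F)[N:8]=[N:2][C@H:7]1OC(F)(F)F`.

As drawn, from left to right, this step is a 1,3-dipolar cycloaddition of an azide to an alkene.

Partner A is `[N-:2]=[N+:8]=[N:3]c1c(F)c(F)c(F)c(F)c1F`, which bears N2, N3 and N8, and partner B is `C[C:1](C)=[CH:7]OC(F)(F)F`, which bears C1 and C7.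

Read the drawing slowly. N3 carries the pentafluorophenyl ring and stands at one end of the azide, N2 is the terminal nitrogen at the other end, and N8 stands between them. C1 carries two methyl groups. C7 carries one hydrogen and the oxygen of the trifluoromethoxy group. The new bonds are N3-C1 and N2-C7, and with them a ring of five atoms closes: C1, N3, N8, N2 and C7.

The forecaster reasoned that the pentafluorophenyl group pulled density from the azide and that this should help against a donor-substituted alkene. It thought the trifluoromethoxy group a much weaker donor than an ordinary alkoxy group, which would keep the polar help modest. The forecaster judged C1 to be the nucleophilic end of partner B and N2 to be the electrophilic end of partner A. It reasoned that this path left those two ends unmatched, since C1 was sent to N3. That mismatch should raise the barrier, and so should the burden of bonding a carbon with two methyl groups to a nitrogen that already carried the aryl ring. The entropic cost of uniting two molecules should add to the free-energy barrier.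

For the geometry, the forecaster reasoned that N3-C1 was the burdened and electronically less favoured contact. It expected that bond to stay the longer one at the transition state. It expected N2-C7 to be shorter, formed at the less encumbered carbon by the more electrophilic nitrogen. The forecaster reasoned from its barrier and its exergonic ring closure that the transition state should be central on the path.

Now let us turn to the calculation and take the energies one at a time. The setting, unless another is named: free energy (low modes after Grimme, 1 M), ωB97M-V/def2-TZVP//B3LYP-D3(BJ)/def2-SVP, the gas phase, with a barrier measured from the separated molecules.

Begin with the electronic climb, where the calculation has a 13.1 kcal/mol barrier above the separated molecules, in electronic energy at B3LYP-D3(BJ)/def2-SVP in the gas phase. What does it take to bring each partner into its shape at the saddle point? The electronic distortion energy of partner A at B3LYP-D3(BJ)/def2-SVP in the gas phase, 23.8 kcal/mol, is larger than that of partner B, 11.3 kcal/mol. Set against this distortion stands an electronic interaction energy of -21.9 kcal/mol between the two distorted partners at the transition state at B3LYP-D3(BJ)/def2-SVP in the gas phase.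

Now for the quantity you asked about. Next comes a 33.6 kcal/mol barrier above the separated molecules, in free energy (low modes after Grimme, 1 M) at ωB97M-V/def2-TZVP//B3LYP-D3(BJ)/def2-SVP in the gas phase. The blind forecast of 33.0 kcal/mol for the barrier in free energy (low modes after Grimme, 1 M) above the separated molecules at ωB97M-V/def2-TZVP//B3LYP-D3(BJ)/def2-SVP in the gas phase turned out 0.6 kcal/mol too low, which counts as a hit. Across the whole step, from one side of the drawing to the other, the calculation has a -12.9 kcal/mol reaction energy between the separate, relaxed molecules of the two sides, in free energy (low modes after Grimme, 1 M) at ωB97M-V/def2-TZVP//B3LYP-D3(BJ)/def2-SVP in the gas phase.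

Now the saddle point itself, where the reacting atoms form a ring of five atoms. The calculation places N3-C1 at 2.22 Å at the transition state. The forecast of 2.30 Å for N3-C1 turned out 0.08 Å too long, which counts as a hit. Turning to the other forming bond, the optimised structure has N2-C7 at 2.08 Å. The forecast of 2.15 Å for N2-C7 turned out 0.07 Å too long, which counts as a hit. For scale, the path ends with N3-C1 at 1.49 Å at the product end of the path and N2-C7 at 1.47 Å.

How far have the bonds come? A length alone leaves that open, and bond orders give a measure. The bond orders are of Wiberg's kind, in the IAO basis and the charges are IAO charges, at B3LYP-D3(BJ)/def2-SVP. Along the path the bonds change in one stage. At the saddle point the calculation shows an N3-C1 bond order of 0.28 at the transition state and an N2-C7 bond order of 0.39. Within the partners, the structure has an N3-N8 bond order of 1.34, a C1-C7 bond order of 1.43 and an N2-N8 bond order of 2.08. N3-C1 has covered 30% of the way to its product bond order, and N2-C7 has covered 39% of the way to its product bond order. The two forming bonds have made 35% of their change in bond order on average. As for where the saddle point stands on the path, the blind forecast that the transition state would be central does not hold: the saddle point is early.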